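The question is which bonds change in `CC(=O)c1cc[n:7]cc1.FC(F)(F)[C:3](=[O:2])[O:4][OH:9]>>CC(=O)c1cc[n+:7]([O-:9])cc1.FC(F)(F)[C:3]([OH:2])=[O:4]`, and how the computed barrier of this step stands within its class. The step drawn here, read from left to right, is an oxidation of a pyridine at nitrogen to its N-oxide by a peracid. Two bonds form, N7-O9 and H9-O2, and two break, O9-H9 and O9-O4. The molecule that takes up oxygen is a six-membered ring of five carbons and the nitrogen N7, drawn with no hydrogen and no substituent on N7. An acetyl group stands on the ring carbon opposite N7. The other molecule is trifluoroperacetic acid: a trifluoromethyl group stands on C3, C3 carries a double bond to O2 and a single bond to O4, O4 is bonded to O9, and O9 bears H9. O9 is the atom that passes from O4 to N7. H9 passes from O9 to O2, an oxygen of the same molecule, with C3 and O4 lying between those two oxygens. In the N-oxide, N7 carries a formal positive charge and O9 a formal negative charge, and O9 has no other partner. On the acid side, C3-O2 drops to a single bond and O4-C3 rises to a double bond. O2 ends as the hydroxyl oxygen of trifluoroacetic acid, and O4 as its carbonyl oxygen. The structures are the gas-phase ones throughout, and a solvent model is laid on them in single-point calculations; each barrier stands above the separated molecules; all barriers rest on electronic energies from B3LYP-D3(BJ)/def2-SVP. The barrier of this step is 5.1 kcal/mol in the gas phase, 2.5 kcal/mol in a conductor-like polarizable continuum model of toluene, and the shift is -2.6 kcal/mol. Among the steps counted for the class, 57 in all, the barrier shifts by a median of -2.4 kcal/mol, in eight of ten steps by -2.8 kcal/mol to -1.7 kcal/mol; this step belongs to those counted and lies within that span. Should a further step of the class come up, take 2.4 kcal/mol off the value in the gas phase, and the result estimates that step's barrier in the conductor-like model of toluene; the margin that goes with the estimate is 0.7 kcal/mol, the span's greatest distance from the median; the margin is as wide as the shift scatters in the class and says nothing of a model's accuracy. Worked through for this step, 5.1 kcal/mol less 2.4 kcal/mol equals 2.7 kcal/mol, beside 2.5 kcal/mol computed in the conductor-like model of toluene; the two lie 0.2 kcal/mol apart, inside the margin; without the 2.4 kcal/mol of the rule the gap is 2.6 kcal/mol.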